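At the reactant end of the path two molecules lie side by side with every bond still as drawn: carbon monoxide, `[C-:5]#[O+:2]`, and the N-hydroxy formamide `O=[CH:9][NH:4]O`. In the amide, the formyl carbon C9 is bonded to the nitrogen N4, which also carries a hydroxyl group and a hydrogen. In carbon monoxide, C5 is bonded to O2 alone. The product, `O=[CH:9][C:5](=[O:2])[NH:4]O`, has C5 placed between the two atoms that were neighbours in the amide. The whole change reads `[C-:5]#[O+:2].O=[CH:9][NH:4]O>>O=[CH:9][C:5](=[O:2])[NH:4]O`.

The drawn structures fix the bookkeeping. Two bonds form, C5-C9 and N4-C5. One bond breaks, N4-C9. The reacting atoms C5, C9 and N4 make up a ring of three atoms at the transition state, so each of them takes part in two of the three changing bonds.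

The structures leave several matters open. Does the carbon of carbon monoxide bind to C9 and to N4 in one motion, or to one of them ahead of the other? Where does the loss of the amide bond stand relative to the new carbon-carbon bond? Where along the path does the transition state lie, and how high is it?

Two conventions are needed for what comes next. On the bonding side, by bond order is meant the Wiberg bond order in the IAO basis, by charge the IAO charge. On the energy side, what follows is electronic energy at B3LYP-D3(BJ)/def2-SVP in the gas phase wherever nothing else is named, with each barrier counted from the complex of the two partners.

The place to begin is the start of the bond-changing stretch, where the points of interest are the two distances from C5 to the amide and the state of the amide bond itself. In the calculation, 3% into the stretch of the path in which the bonds change, the electronic energy at B3LYP-D3(BJ)/def2-SVP in the gas phase stands at 14.2 kcal/mol above the complex of the two partners; C5-C9 is 2.34 Å long (bond order 0.07), N4-C5 is 2.50 Å long (0.06), N4-C9 is 1.39 Å long (1.11).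

The question of sequence between the two new bonds comes next. According to the computed path, along the path N4-C5 lags behind C5-C9. For the new carbon-carbon bond and the amide bond, along the path C5-C9 changes before N4-C9.

As for the position of the saddle point, the transition state comes at 54% of the stretch of the path in which the bonds change.

Beyond the saddle point, the matters to inspect are the contact between N4 and C5, and what remains between N4 and C9. On the product side of the summit, 74% into the stretch of the path in which the bonds change, the electronic energy at B3LYP-D3(BJ)/def2-SVP in the gas phase stands at 48.7 kcal/mol above the complex of the two partners; C5-C9 is 1.51 Å long (bond order 0.91), N4-C5 is 1.54 Å long (0.83), N4-C9 is 1.95 Å long (0.25).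

There remains the height of the summit. The path's own level yields a barrier of 60.9 kcal/mol in electronic energy above the complex of the two partners at B3LYP-D3(BJ)/def2-SVP in the gas phase. A single-point evaluation on the same geometries returns a barrier of 65.9 kcal/mol in electronic energy above the complex of the two partners at ωB97M-V/def2-TZVP//B3LYP-D3(BJ)/def2-SVP in the gas phase.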